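`O=C[C:3]([CH:2]=[CH2:8])=[CH2:9].C[C:5](c1ccccc1)=[S:4]>>C[C@:5]1(c2ccccc2)[CH2:9][C:3](C=O)=[CH:2][CH2:8][S:4]1`

`N#C[C:3]([CH:2]=[CH2:8])=[CH2:9].C[C:5](c1ccccc1)=[S:4]>>C[C@@:5]1(c2ccccc2)[CH2:9][C:3](C#N)=[CH:2][CH2:8][S:4]1`

The two reactions drawn here belong to one class: read from left to right, each is a hetero-Diels-Alder reaction of a diene with a thiocarbonyl compound.

Same in both: the partner is the thioketone `C[C:5](=[S:4])c1ccccc1`, where C5 carries a methyl group and a phenyl group and is double-bonded to S4. Same too is the four-carbon chain of the diene, which runs C9, C3, C2, C8, with C9-C3 and C2-C8 as its double bonds and C9 and C8 as its methylene ends. In each reaction two bonds form: C9-C5 and C8-S4. Each joins an end of the diene to one atom of the thiocarbonyl unit, C9 to the carbon and C8 to the sulfur. No connection between atoms breaks. C5-S4, C9-C3 and C2-C8 each drop to a single bond, and C3-C2 rises to a double bond.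

The one change is the group on C3: the formyl member has a formyl group there, the cyano member a cyano group. C3 is an inner carbon of the diene. It forms no new bond and loses none of its neighbours. It stands directly next to C9, one end of the new bond C9-C5, and two bonds away from C8.

Both products are six-membered rings made of S4, C5, C9, C3, C2 and C8. In each, C5 bears methyl, phenyl, S4 and C9, and the ring's one double bond is C3-C2, with the formyl or cyano group on C3.

One set of geometries, from B3LYP-D3(BJ)/def2-SVP, serves both levels; for either member a barrier is the height above the separated molecules; electronic energy and the gas phase apply to every barrier here; no lower barrier is named where the two lie within 1.0 kcal/mol. The members are compared by their exo transition states, and the endo ones are left out.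

The formyl member comes to a barrier of 10.5 kcal/mol at M06-2X/def2-TZVP, the cyano member to one of 12.3 kcal/mol: the formyl member has the lower barrier, by 1.8 kcal/mol.

At ωB97M-V/def2-TZVP the barrier is 11.3 kcal/mol for the formyl member and 13.1 kcal/mol for the cyano member: the formyl member has the lower barrier, by 1.8 kcal/mol.

With the change of level the formyl member's barrier moves by +0.8 kcal/mol and the cyano member's by +0.8 kcal/mol: taken as the cyano member's barrier less the formyl member's, the gap is +1.8 kcal/mol before the change and after, the same to the tenth.

Across 31 counted pairs of 52 reactions in this class, by size, the median move is 0.7 kcal/mol for a barrier and 0.1 kcal/mol for a gap, and eight gaps of ten move by 0.2 kcal/mol or less; where the gap is called at M06-2X/def2-TZVP, in 16 pairs, the order holds at ωB97M-V/def2-TZVP in 14, turns in none and is too close to call in 2; the class's count takes in this pair too.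

Turning to a further pair of the class, what the gap is at M06-2X/def2-TZVP serves as the estimate at ωB97M-V/def2-TZVP, and eight of ten stay within 0.2 kcal/mol of that; the barriers themselves move at least twice as far: 0.7 kcal/mol in the median against 0.1 kcal/mol; these numbers leave aside how near either level comes to the truth.

Worked on this pair: a move of 0.0 kcal/mol, within the allowance of 0.2 kcal/mol; the order of the two holds, with the formyl member the lower at M06-2X/def2-TZVP as at ωB97M-V/def2-TZVP.

How often such an estimate holds was counted on some computed cases of the class; for further cases it may hold less often.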